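A: The forecaster's first thought came from this drawing: `CC1(C)[C@@H](Cl)[C@H:7]2[CH:5]=[CH:9][C@@H:3]1[C:1](=O)[O:8]2>>O=[C:1]=[O:8].CC1(C)[C@@H](Cl)[CH:7]=[CH:5][CH:9]=[CH:3]1`.

B: The step drawn here, read from left to right, is a retro-Diels-Alder loss of carbon dioxide from the bicyclic adduct of a 2-pyrone and an alkene.

A: Read the left side. The six-membered carbocycle runs C3, C9, C5, C7, then the chlorine-bearing carbon, then the carbon with the two methyl groups, and back to C3. The bridge across it is C1 and O8: C1 is bonded to C3 and carries a carbonyl oxygen, and O8 is bonded to C7.

B: And the right side?

A: C3-C1 and C7-O8 break, and O8-C1 rises to a double bond, so the bridge leaves as carbon dioxide. In the ring, C3-C9 and C5-C7 rise to double bonds, and C9-C5 drops to a single bond.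

B: What did the forecaster make of the two breaking bonds?

A: The forecaster reasoned that they would go in a single transition state.

B: Would they be alike there?

A: The forecaster argued that C7-O8 would be the weaker and more polar of the pair. It reasoned that the adjacent carbonyl should stabilise negative charge on the oxygen. It reasoned that C7 should gain allylic stabilisation from the neighbouring double bond. It expected C7-O8 to run ahead and to be the longer bond at the transition state. C3-C1 should lag somewhat and should still stretch clearly past its normal length.

B: And the height of the step?

A: The forecaster reasoned that a very stable small molecule and a conjugated diene should supply the driving force. It thought the developing conjugation should stabilise the transition state. It judged that the barrier should be comparatively easy to cross.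

B: Where did it put the saddle point along the path?

A: The forecaster reasoned that the overall change should release energy. It reasoned that both bonds should be far from broken at that point, with the diene only partly conjugated. It concluded that the transition state should be central.

B: Now the calculation. How high is the step?

A: Unless something else is named, an energy here is an electronic energy at ωB97M-V/def2-TZVP on geometries from B3LYP-D3(BJ)/def2-SVP in the gas phase, and a barrier is counted from the reactant at its lowest located minimum. For this step the calculation gives a barrier of 39.3 kcal/mol in electronic energy above the reactant at its lowest located minimum at ωB97M-V/def2-TZVP//B3LYP-D3(BJ)/def2-SVP in the gas phase. The blind forecast of 30.0 kcal/mol for the barrier in electronic energy above the reactant at its lowest located minimum at ωB97M-V/def2-TZVP//B3LYP-D3(BJ)/def2-SVP in the gas phase lies 9.3 kcal/mol under the calculated value.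

B: And the two ends of the step?

A: Set side by side, they come to a reaction energy of -3.0 kcal/mol in electronic energy between the separate, relaxed molecules of the two sides at ωB97M-V/def2-TZVP//B3LYP-D3(BJ)/def2-SVP in the gas phase.

B: What does the saddle point look like?

A: It has a single imaginary frequency of 462i cm-1. Begin with the carbon-carbon bond of the bridge. The optimised structures have C3-C1 at 1.52 Å at the reactant end of the path and C3-C1 at 1.75 Å at the transition state. The forecast of 2.15 Å for C3-C1 is 0.40 Å longer than the calculated value.

B: And the carbon-oxygen bond?

A: Along the same path stand C7-O8 at 1.45 Å at the reactant end of the path and C7-O8 at 2.22 Å at the transition state. The forecast of 2.30 Å for C7-O8 is 0.08 Å longer than the calculated value and counts as a hit.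

B: How far have the two bonds come in their bonding?

A: The bond orders are of Wiberg's kind, in the IAO basis and the charges are IAO charges, at B3LYP-D3(BJ)/def2-SVP. The saddle point holds C3-C1 with a bond order of 0.63 at the transition state and C7-O8 with a bond order of 0.25. C3-C1 has made 34% of its change in bond order, and C7-O8 has made 72% of its change in bond order. C7-O8 is further along than C3-C1 at the transition state.

B: And the sequence along the path?

A: Along the path C7-O8 changes before C3-C1, and along the path the bonds change in one stage.

B: What of the ring and the departing bridge?

A: Around the ring the saddle point has C3-C9 with a bond order of 1.25 at the transition state, C5-C7 with a bond order of 1.44 and C9-C5 with a bond order of 1.44. The bridge itself has O8-C1 with a bond order of 1.49.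

B: Which motion carries the imaginary mode?

A: Of the stretching of the two breaking bonds in the imaginary mode, C3-C1 makes up 56%.

B: Then where on the path does the saddle point stand?

A: On average the two breaking bonds stand at 53% of their change in bond order at the transition state. The blind forecast that the transition state would be central holds: this is a central transition state.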